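Which bonds change in the step `O=[C:7]1[C@H:6]2[CH:1]=[C:11](C(F)(F)F)[C@@H:2]([O:8]1)[CH:4]=[C:10]2C(F)F>>O=[C:7]=[O:8].FC(F)[c:10]1[cH:6][cH:1][c:11](C(F)(F)F)[cH:2][cH:4]1`, and what sits at its reacting atoms?

The step drawn here, read from left to right, is a retro-Diels-Alder loss of carbon dioxide from the bicyclic adduct of a 2-pyrone and an alkyne.

The bridgehead carbons C2 and C6 each bear one hydrogen, and beside them stand the two fluorinated groups: the trifluoromethyl group on C11, which is bonded to C2, and the difluoromethyl group on C10, which is bonded to C6. Three bridges of two atoms each join C2 and C6. The lactone bridge runs from C2 through the ring oxygen O8 to the carbonyl carbon C7 and on to C6. The second bridge is made of C11 and C1, joined by a double bond, with a hydrogen on C1; the third is made of C10 and C4, joined by a double bond, with a hydrogen on C4. These two carbon bridges and the two bridgeheads make up a six-membered ring. Two bonds break, C6-C7 and C2-O8, and no bond forms. C7 leaves with O8 and its carbonyl oxygen as carbon dioxide, `O=[C:7]=[O:8]`, and O8-C7 rises to a double bond. C2 and C6 each have four neighbours in the reactant and three in the product, and neither is a stereocentre in the product. C6-C1, C6-C10, C11-C2 and C2-C4 gain double-bond character, while C1-C11 and C10-C4, drawn as double bonds in the reactant, become bonds of the benzene ring in `FC(F)[c:10]1[cH:6][cH:1][c:11](C(F)(F)F)[cH:2][cH:4]1`. That ring carries C10 and C11 para to each other.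

No structure was relaxed in a solvent model: each such model acts on the gas-phase geometries as they are; as its zero a barrier has the reactant at its lowest located minimum; one level serves throughout, B3LYP-D3(BJ)/def2-SVP, and the energies are electronic.

From the gas phase to a conductor-like polarizable continuum model of acetonitrile this step's barrier goes from 15.6 kcal/mol to 15.8 kcal/mol, a shift of +0.2 kcal/mol with the change of medium.

With 367 steps of this class counted, the same change of medium shifts the barrier by -1.0 kcal/mol in the median, and by -1.8 kcal/mol to -0.2 kcal/mol in eight of ten; this step, itself counted, lies above that span.

For a further step that belongs to this class, the barrier in the gas phase less 1.0 kcal/mol serves as the estimate of the one in the conductor-like model of acetonitrile, in most cases within 0.8 kcal/mol (so far does the span reach from its median); the margin tells how well the one medium's barrier can stand in for the other's, nothing on the continuum model's accuracy; more than half of the median shift is margin here (0.8 kcal/mol of 1.0 kcal/mol): the direction carries to a further step, the size much less so.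

For the step at hand, 15.6 kcal/mol less 1.0 kcal/mol gives 14.6 kcal/mol; the barrier computed in the conductor-like model of acetonitrile is 15.8 kcal/mol; the gap, 1.2 kcal/mol, lies outside the margin; without the 1.0 kcal/mol of the rule the gap is 0.2 kcal/mol, the smaller of the two: here the 1.0 kcal/mol takes the estimate further off.

How often such an estimate holds was counted on some computed cases of the class; for further cases it may hold less often.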